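`C[C:4](C)=[S+:9][O-:1].Fc1c(F)c(F)c([C:6]#[CH:5])c(F)c1F`

Which bonds change when this sulfine adds to this alkyne, and how high is the barrier on the way?

Two bonds have to be made, C4-C6 and O1-C5, and none of the drawn bonds has to break outright. Take the step as drawn: `C[C:4](C)=[S+:9][O-:1].Fc1c(F)c(F)c([C:6]#[CH:5])c(F)c1F>>C[C:4]1(C)[S:9][O:1][CH:5]=[C:6]1c1c(F)c(F)c(F)c(F)c1F`. Read the left side atom by atom. In the sulfine, C4 carries two methyl groups and is double-bonded to S9, S9 carries the formal positive charge, and O1, bonded to S9, carries the formal negative charge. In the alkyne, C5 bears the terminal hydrogen, C6 bears the pentafluorophenyl ring, and C5 and C6 share a triple bond.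

Now read the right side. C4 keeps its two methyl groups and is tied to C6 by a new bond. O1 stays on S9 and is tied to C5 by the other new bond. C4-S9 drops to a single bond. C6-C5 drops to a double bond. The formal charges on S9 and O1 are gone from the drawing. Follow the atoms round the drawn product: C4, S9, O1, C5, C6 and back to C4, a ring of five atoms.

The step drawn here, read from left to right, is a 1,3-dipolar cycloaddition of a sulfine (a thiocarbonyl oxide) to an alkyne.

The drawing leaves the path itself open. Where along it does the transition state lie? How high is it? Where does each of the two new bonds reach the midpoint of its change? And what energy separates the two ends of the path?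

Now a convention: what follows is electronic energy at B3LYP-D3(BJ)/def2-SVP in the gas phase wherever nothing else is named, with each barrier counted from the complex of the two partners. For the bonds, the bond orders are of Wiberg's kind, in the IAO basis and the charges are IAO charges.

Take the stretch of the path in which the bonds change, and keep your eye on two atom pairs, C4 with C6 and O1 with C5.

At 1% of the stretch of the path in which the bonds change the electronic energy at B3LYP-D3(BJ)/def2-SVP in the gas phase is 9.4 kcal/mol above the complex of the two partners, with C4-C6 at 2.82 Å (bond order 0.04), O1-C5 at 2.35 Å (0.09).

Next, look for the top of the climb.

The transition state comes at 36% of the stretch of the path in which the bonds change. Judged by how far the bond changes have come, the transition state is early. The calculation puts the transition state at a barrier in electronic energy above the complex of the two partners at B3LYP-D3(BJ)/def2-SVP in the gas phase that comes to 19.9 kcal/mol. Beside it stands a barrier in electronic energy above the complex of the two partners at ωB97M-V/def2-TZVP//B3LYP-D3(BJ)/def2-SVP in the gas phase that comes to 28.1 kcal/mol.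

Now turn to the two new bonds, taken one at a time.

O1-C5 reaches half of its change at 43% of the stretch of the path in which the bonds change. C4-C6 reaches half of its change at 57% of that stretch. As for the shape of the profile, the path runs in one stage.

Beyond the top, return to the same two atom pairs.

At 49% of the stretch of the path in which the bonds change the electronic energy at B3LYP-D3(BJ)/def2-SVP in the gas phase is 16.0 kcal/mol above the complex of the two partners, with C4-C6 at 2.36 Å (bond order 0.39), O1-C5 at 1.72 Å (0.67). The point at 49% of that stretch is not the path's end: its energy stands 65.6 kcal/mol above the minimum at the product end of the path. Over the whole path the step has a reaction energy in electronic energy between the minima at the two ends of the path at B3LYP-D3(BJ)/def2-SVP in the gas phase that comes to -49.6 kcal/mol. Oxidised sulfur needs a larger basis than def2-SVP. This step's reaction energy is better taken from ωB97M-V/def2-TZVP, which on the same geometries gives -42.1 kcal/mol.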